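Let us stand at the reactant end of the path and simply read the molecule we have drawn, `N[C:1](N)(/[N:2]=[N:9]\[H])[NH2:7]`. The carbon C1 carries four nitrogens. Two of them are amino groups that stay where they are. One is N7, which bears H7. One is N2, the inner nitrogen of a diazene unit whose outer nitrogen N9 bears H9.

On the other side of the arrow we have three fragments: `N[C:1](N)=[NH:7]`, `[H][H]` and `[N:9]#[N:2]`. Now we list what that demands. C1-N2 breaks. N7-H7 breaks. N9-H9 breaks. H7-H9 forms. C1-N7 rises to a double bond, and N2-N9, drawn double on the left, is drawn triple on the right. If we trace the atoms C1, N2, N9, H9, H7 and N7 around the board, the reacting atoms form a ring of six.

So here are our questions. Is there one stage along the path or are there several? Where in the stretch of bond changes does the transition state lie? How far has each of the four bonds come there? And how high is the climb?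

Two conventions go up in the corner of the board. For the bonds, the charges are IAO charges and the bond orders are of Wiberg's kind, in the IAO basis. For the energies, unless something else is named, an energy here is an electronic energy at B3LYP-D3(BJ)/def2-SVP in the gas phase, and a barrier is counted from the minimum at the reactant end of the path.

We begin with the outline of the route: the path has a single stage.

Now we walk along it and stop on the way up, with our eyes on the carbon-nitrogen bond to the diazene unit and on the gap between the two hydrogens. In the calculation, 25% into the stretch of the path in which the bonds change, the electronic energy at B3LYP-D3(BJ)/def2-SVP in the gas phase stands at 13.5 kcal/mol above the minimum at the reactant end of the path; H7-H9 is 1.59 Å long (bond order 0.03), N7-H7 is 1.05 Å long (0.87), C1-N2 is 1.94 Å long (0.57), N9-H9 is 1.09 Å long (0.82).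

Next we ask for the top. We learn that the transition state comes at 50% of the stretch of the path in which the bonds change, and judged by how far the bond changes have come, the transition state is early. The height of that point comes out as a 19.7 kcal/mol barrier in electronic energy above the minimum at the reactant end of the path at B3LYP-D3(BJ)/def2-SVP in the gas phase. On the same geometries, the second method gives a 29.4 kcal/mol barrier in electronic energy above the minimum at the reactant end of the path at ωB97M-V/def2-TZVP//B3LYP-D3(BJ)/def2-SVP in the gas phase.

What is the state of the four bonds relative to one another at the top? For the carbon-nitrogen bond against the two bonds of H7, at the transition state, C1-N2 is further along than N7-H7, and at the transition state, H7-H9 is less advanced than C1-N2. For the two bonds of H9, at the transition state, H7-H9 is less advanced than N9-H9.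

We can also mark where each bond passes its midpoint. On the diazene side, C1-N2 is half changed at 41% of the stretch of the path in which the bonds change, and N9-H9 is half changed at 54% of that stretch. For the bonds of H7, N7-H7 is half changed at 61% of that stretch, and H7-H9 is half changed at 63% of that stretch.

What remains is the product end, where we look at the separation of the three fragments and at the hydrogen pair. There the computed path shows that 99% into the stretch of the path in which the bonds change, the electronic energy at B3LYP-D3(BJ)/def2-SVP in the gas phase stands at 17.8 kcal/mol below the minimum at the reactant end of the path; H7-H9 is 0.79 Å long (bond order 0.89), N7-H7 is 1.81 Å long (0.09), C1-N2 is 2.38 Å long (0.03), N9-H9 is 2.19 Å long (0.01).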